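`C/[CH:5]=[C:1](/N)[C@@H:11](O)[C:4](N)=O>>C[C@H:5]([C:4](N)=O)/[C:1](N)=[CH:11]\O` is the first reaction, and four of its carbon atoms carry labels. C5 is an alkene carbon that bears one hydrogen and a methyl group. C1 is its partner in the double bond; it bears an amino group and is joined by a single bond to C11. C11 is a stereocentre with a hydrogen and a hydroxyl group, and its remaining bond goes to C4. C4 is the carbonyl carbon of a primary amide. The reactant `C/[CH:5]=[C:1](/N)[C@@H:11](O)[C:4](N)=O` is one open chain that holds an enamine, a secondary alcohol and a carboxamide group.

What changes is the place of the carboxamide group on that chain. C11-C4 breaks and C4-C5 forms, and the atoms within the amide stay bonded as they were. C1-C5 drops to a single bond, and C11-C1 rises to a double bond. C1, C5, C4 and C11 are the reacting atoms, and at the transition state they form a ring of four atoms. In the product `C[C@H:5]([C:4](N)=O)/[C:1](N)=[CH:11]\O` C5 is a saturated carbon that bears the methyl group, a hydrogen, the carboxamide group and C1. C11 is now an alkene carbon and keeps its hydroxyl group; the product is an enol. C1 keeps its amino group and remains an alkene carbon, with the double bond on its other side. The stereocentre at C11 is gone, and a stereocentre stands at C5.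

`C[C:3](C)=[NH:9].C[C:8](N)=[O:12]>>C[C:8]1(N)[O:12][C:3](C)(C)[NH:9]1` is the second reaction, and it starts from an imine and an amide. In the imine `C[C:3](C)=[NH:9]` C3 bears two methyl groups and is doubly bonded to N9, which bears one hydrogen. In the amide `C[C:8](N)=[O:12]` C8 bears a methyl group and an amino group and is doubly bonded to O12. C8-N9 forms and O12-C3 forms. C8-O12 drops to a single bond, and C3-N9 drops to a single bond. The product `C[C:8]1(N)[O:12][C:3](C)(C)[NH:9]1` is a saturated ring of four atoms, C8, O12, C3 and N9 in that sequence. C3 keeps its two methyl groups, C8 its methyl and amino groups, N9 its hydrogen. The carbonyl group and the imine group of the start are absent at the end; a heterocycle with one oxygen and one nitrogen stands in their place.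

Read side by side, the drawings show several likenesses. Each reaction has four reacting atoms, and in each these form a ring of four atoms at the transition state. In each, the carbonyl carbon of a primary amide is one end of a new bond. The unlikenesses are as plain. The four atoms are all carbons in the first reaction; in the second reaction they are two carbons, a nitrogen and an oxygen. In the first reaction one bond forms and one breaks, and the product is again an open chain with one carbon-carbon double bond and an intact amide. In the second reaction two bonds form, the ring persists in the product, and the amide carbonyl is used up. The drawings establish connectivity; on heights they are silent.

On the count of molecules and on the part of hydrogen, two molecules go into the second reaction, one into the first reaction; in neither is a hydrogen among the atoms whose bonds form or break. How high does each barrier stand, and in which kind of energy?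

All barriers here stand at ωB97M-V/def2-TZVP on geometries from B3LYP-D3(BJ)/def2-SVP in the gas phase; the first reaction's barriers are counted from the minimum at the reactant end of the path, the second's from the separated molecules. Temperature 298.15 K; zero-point and thermal terms from the frequencies at B3LYP-D3(BJ)/def2-SVP. From electronic energy to free energy, the first reaction's barrier in kcal/mol reads 60.0, 58.4 (zero-point energy added), 57.9 (enthalpy), 59.5 (free energy, harmonic, 1 atm), 59.1 (free energy, low modes after Grimme, 1 M). The second reaction's barrier in kcal/mol: electronic energy 46.1; with zero-point energy 47.4; enthalpy 46.2; free energy (harmonic, 1 atm) 61.5; free energy (low modes after Grimme, 1 M) 59.1.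

Where along the five kinds of energy do the two reactions part company? For the passage to free energy the calculation finds that from enthalpy to free energy (harmonic, 1 atm) the second reaction's barrier shifts by +15.3 kcal/mol and the first reaction's by +1.6 kcal/mol; 13.7 kcal/mol lies between the two steps, and the higher one is the second reaction's. How do these two steps sit within the wider body of computed reactions? For the unimolecular case, among the 7,019 computed reactions from one molecule the step from enthalpy to free energy has a median of +0.4 kcal/mol and its first and last tenth at -0.7 kcal/mol and +1.7 kcal/mol: the first reaction's, +1.6 kcal/mol, lies between these two tenths. For the bimolecular case, among the 1,311 computed reactions from two molecules the step from enthalpy to free energy has a median of +12.4 kcal/mol and its first and last tenth at +10.4 kcal/mol and +14.0 kcal/mol: the second reaction's, +15.3 kcal/mol, lies above the last. What does the change of standard state do to each barrier? Moving the standard state from 1 atm to 1 M lowers the free-energy barrier by 1.9 kcal/mol at 298.15 K (RT ln 24.46) where two molecules become one saddle point, as in the second reaction, and leaves it as it is where one species goes in, as in the first reaction. With the whole sequence in view, in electronic energy the first reaction's barrier is the higher by 13.9 kcal/mol; in free energy (low modes after Grimme, 1 M) the two are equal: the gap has closed. Across pairs built in the same way, the step from enthalpy to free energy is the higher for the reaction from two molecules, as in 100 of 100 pairs of this kind. Two molecules that move and turn freely become one structure at the saddle point; motions of whole molecules become vibrations, entropy is lost, and at 298.15 K that loss raises the free-energy barrier.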